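On seeing `O=[CH:3]O` and `C=C[NH:1]O` drawn side by side, the forecaster thought of two neutral molecules that would have to pass through a ring of four reacting atoms with nothing to catalyse the passage. The drawn structures fix what has to happen. H3 sits on the carbonyl carbon C3 and H1 sits on the nitrogen N1, which also carries a hydroxyl group and a vinyl group. C3-H3 breaks and N1-H1 breaks. H1-H3 forms and N1-C3 forms, which leaves `[H][H]` and `C=CN(O)C(=O)O`.

The forecaster reasoned that both bonds to hydrogen would be costly to open, and it reasoned that the formyl hydrogen would not leave readily as a hydride. Some help was expected from polarity. The forecaster pictured a hydridic H3 meeting a protic H1, and it pictured the lone pair on N1 reaching for an electrophilic C3. The forecaster argued that the vinyl and hydroxyl groups would take away some of the nucleophilic power of N1. The forecaster judged that the release of the hydrogen molecule would supply a poor driving force, so the barrier was expected to sit high. For the geometry, the forecaster expected the new bond between the two hydrogens to be all but complete at the saddle point, and it expected the bond from nitrogen to hydrogen to be considerably stretched there. The forecaster concluded that the transition state should be late, since it thought that bond breaking would be advanced and the hydrogen molecule almost assembled.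

The names used in what follows are these: partner A is `O=[CH:3]O`, which bears H3 and C3, and partner B is `C=C[NH:1]O`, which bears N1 and H1. The ring of four atoms is the place to begin. In partner B the starting point is N1-H1 measuring 1.02 Å at the reactant end of the path, and the optimised saddle point has N1-H1 measuring 1.30 Å at the transition state. The forecast of 1.40 Å for N1-H1 was 0.10 Å too long, which counts as a hit. Across the ring, the two hydrogens are found with H1-H3 measuring 1.07 Å, against H1-H3 measuring 0.76 Å at the product end of the path. For this distance, the blind forecast of 0.95 Å for H1-H3 at the transition state was 0.12 Å too short, which counts as a hit. The remaining two sides of the ring show C3-H3 measuring 1.56 Å and N1-C3 measuring 1.59 Å.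

The cost of reaching this geometry is the next question. A convention comes before any energy: barriers are counted from the separated molecules; unless something else is named they are given in electronic energy, in the gas phase, at M06-2X/def2-TZVP//B3LYP-D3(BJ)/def2-SVP. Split between the two molecules, the 58.7 kcal/mol of electronic energy to distort partner A, the 30.3 kcal/mol of electronic energy to distort partner B and the electronic interaction energy of -25.7 kcal/mol between them add up to the barrier of 63.3 kcal/mol in electronic energy above the separated molecules at B3LYP-D3(BJ)/def2-SVP in the gas phase. The single-point refinement on the same geometry yields a 70.6 kcal/mol barrier in electronic energy above the separated molecules at M06-2X/def2-TZVP//B3LYP-D3(BJ)/def2-SVP in the gas phase. The blind forecast of 60.0 kcal/mol for the barrier in electronic energy above the separated molecules at M06-2X/def2-TZVP//B3LYP-D3(BJ)/def2-SVP in the gas phase was 10.6 kcal/mol too low.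

What remains is where along the path the saddle point lies. This is read from bond orders, and the charges are IAO charges and the bond orders are of Wiberg's kind, in the IAO basis, at B3LYP-D3(BJ)/def2-SVP. Among the forming bonds, H1-H3 has made 33% of its change in bond order at the transition state, while N1-C3 has made 64% of its change in bond order. H1-H3 is thus less far along than the all but complete bond that the forecaster expected. Among the breaking bonds, C3-H3 has made 59% of its change in bond order and N1-H1 has made 53% of its change in bond order. Over the whole ring, the four forming and breaking bonds have made 52% of their change in bond order on average. On the position of the saddle point, the blind forecast that the transition state would be late does not hold: this is a central transition state.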